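`COC[C@@H:7]([CH:5]=[CH2:3])[N+:8](C)(C)[O-:4]>>COC/[CH:7]=[CH:5]/[CH2:3][O:4][N:8](C)C`

`CC(C)[C@H:7]([CH:5]=[CH2:3])[N+:8](C)(C)[O-:4]>>CC(C)/[CH:7]=[CH:5]/[CH2:3][O:4][N:8](C)C`

The pair shown is made of two reactions of a single class: each time, from left to right as drawn, a [2,3]-Meisenheimer rearrangement of an allylic amine oxide.

Both the methoxymethyl member and the isopropyl member contain the same set of reacting atoms. On the left-hand side of each stands an allylic amine oxide: N8 bears two methyl groups, O4 and C7, with a formal positive charge on N8 and a formal negative charge on O4, and C7 carries a vinyl group made of C5 and C3, with C3 as its terminal methylene carbon. On the right-hand side of each stands an uncharged open-chain hydroxylamine ether, in which O4 links N8 to C3. The bond changes are common to both members. The C3-O4 bond forms, and the C7-N8 bond breaks. C5-C7 rises to a double bond, and C3-C5 drops to a single bond. The one group that changes is the substituent on C7: a methoxymethyl group in the methoxymethyl member, an isopropyl group in the isopropyl member. On the left-hand side this group sits directly on C7, the carbon bonded to N8. On the right-hand side it sits on the same atom, now a carbon of the C5-C7 double bond, two bonds from C3.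

One definition serves both members: right-hand side less left-hand side, taken between the reactant and the product, each at its lowest located minimum; lower means further towards the negative; at 1.0 kcal/mol or less apart, two reaction energies are too close to call; what is compared throughout is the electronic reaction energy in the gas phase; at neither level is a structure relaxed again: reactants and products stand as optimised at B3LYP-D3(BJ)/def2-SVP. For the reaction energy at B3LYP-D3(BJ)/def2-SVP the calculation returns -13.3 kcal/mol for the methoxymethyl member and -17.4 kcal/mol for the isopropyl member; the difference comes to 4.1 kcal/mol, and the lower value belongs to the isopropyl member. The methoxymethyl member has a reaction energy of -11.3 kcal/mol at B3LYP-D3(BJ)/def2-TZVP, the isopropyl member one of -15.3 kcal/mol; the two differ by 4.0 kcal/mol, with the isopropyl member the lower. Run the isopropyl member's reaction forwards and the methoxymethyl member's backwards, on paper: the energy of that exchange is the isopropyl member's reaction energy less the methoxymethyl member's. On going from B3LYP-D3(BJ)/def2-SVP to B3LYP-D3(BJ)/def2-TZVP the reaction energy of the methoxymethyl member shifts by +2.0 kcal/mol, the one of the isopropyl member by +2.1 kcal/mol; that takes the difference from -4.1 kcal/mol to -4.0 kcal/mol: a change of 0.1 kcal/mol. The count for this class covers 128 pairs built from 81 reactions: a pair's difference changes by a median of 0.5 kcal/mol, against 3.6 kcal/mol for a reaction energy alone, both as sizes; in eight pairs out of ten the change is 0.9 kcal/mol or less; ranking is possible at B3LYP-D3(BJ)/def2-SVP for 81 pairs: at B3LYP-D3(BJ)/def2-TZVP the ranking comes out the same in 72, opposite in none, too close to call in 9; this pair is one of the pairs counted for the class. Looking ahead to the next pair of this class, take the difference as it stands at B3LYP-D3(BJ)/def2-SVP and use that value at B3LYP-D3(BJ)/def2-TZVP: eight pairs out of ten stay within 0.9 kcal/mol; the lower member stays the lower in 72 of 81 pairs that can be ranked; single reaction energies are shifted at least twice as much, 3.6 kcal/mol against 0.5 kcal/mol in the median; the accuracy of either level is not what these counts test. For this pair the rule is off by 0.1 kcal/mol, a miss within the 0.9 kcal/mol that covers eight pairs in ten; at B3LYP-D3(BJ)/def2-SVP as at B3LYP-D3(BJ)/def2-TZVP, the lower reaction energy belongs to the isopropyl member.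

How often such an estimate holds was counted on some computed cases of the class; for further cases it may hold less often.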